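Take the two partners in turn, and read the groups off the drawing before anything else. In the azide `CS(=O)(=O)[N:4]=[N+:3]=[N-:5]` a methylsulfonyl group sits directly on N4, N3 stands in the middle of the chain, and N5 is the terminal nitrogen with nothing else attached. In the alkyne `FC(F)(F)[C:2]#[CH:9]` a trifluoromethyl group sits on C2, while C9 carries its hydrogen at the other end of the triple bond.

Now put the two side by side in the reaction as drawn: `CS(=O)(=O)[N:4]=[N+:3]=[N-:5].FC(F)(F)[C:2]#[CH:9]>>CS(=O)(=O)[n:4]1[n:3][n:5][c:2](C(F)(F)F)[cH:9]1`.

As drawn, from left to right, this step is a 1,3-dipolar cycloaddition of an azide to an alkyne.

Read the labels across the arrow. N4, which bears the sulfonyl group, ends up joined to C9, the carbon with the hydrogen; N5 ends up joined to C2, the carbon with the trifluoromethyl group. Two bonds form, then: N4-C9 and N5-C2. The product `CS(=O)(=O)n1cc(C(F)(F)F)nn1` has a five-membered ring of three nitrogens and two carbons. The sulfonyl group stays on its nitrogen, and the trifluoromethyl group stays on its carbon.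

Three things the drawing leaves open for you: how high the path climbs, where the transition state lies, and whether the two new bonds change as a pair.

Before you walk the path, fix the conventions. Unless the sentence names something else, read every energy as electronic energy at B3LYP-D3(BJ)/def2-SVP in the gas phase and every barrier as measured from the complex of the two partners. The bond orders are of Wiberg's kind, in the IAO basis.

Now put your finger on N4-C9 and N5-C2. At 4% of the stretch of the path in which the bonds change, the electronic energy at B3LYP-D3(BJ)/def2-SVP in the gas phase is 14.0 kcal/mol above the complex of the two partners, with N4-C9 at 2.41 Å (bond order 0.09), N5-C2 at 2.51 Å (0.07).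

How high is the top? The climb comes out as a barrier of 20.0 kcal/mol above the complex of the two partners, in electronic energy at B3LYP-D3(BJ)/def2-SVP in the gas phase. Right beside it stands a barrier of 23.0 kcal/mol above the complex of the two partners, in electronic energy at ωB97M-V/def2-TZVP//B3LYP-D3(BJ)/def2-SVP in the gas phase.

Where does the transition state lie? The two forming bonds have made 23% of their change in bond order at the transition state, on average: by that measure (under 40% early, over 60% late) it is early; where it lies on the way, in per cent of the stretch, is another measure.

Do N4-C9 and N5-C2 change together, or one after the other? Along the path N4-C9 and N5-C2 change together.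

And at the transition state itself, which of the two has come further? At the transition state, N4-C9 and N5-C2 are about equally far along.

Where does each bond reach the middle of its change? N4-C9 reaches half of its change at 52% of the stretch of the path in which the bonds change, and N5-C2 reaches half of its change at 54% of that stretch.

Now read N4-C9 and N5-C2 a second time. At 50% of the stretch of the path in which the bonds change, the electronic energy at B3LYP-D3(BJ)/def2-SVP in the gas phase is 13.0 kcal/mol above the complex of the two partners, with N4-C9 at 1.92 Å (bond order 0.59), N5-C2 at 1.96 Å (0.59).

The path goes on beyond the point at 50% of that stretch: the energy there is still 77.1 kcal/mol above the minimum at the product end of the path. The calculation finds a reaction energy that comes to -64.1 kcal/mol between the minima at the two ends of the path, in electronic energy at B3LYP-D3(BJ)/def2-SVP in the gas phase.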